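`[CH2:1]=[S+:6][O-:5].C[C:4](C)=[CH:7]c1ncco1>>C[C:4]1(C)[O:5][S:6][CH2:1][C@@H:7]1c1ncco1`

`[CH2:1]=[S+:6][O-:5].C[C:4](C)=[CH:7]c1cccnc1>>C[C:4]1(C)[O:5][S:6][CH2:1][C@@H:7]1c1cccnc1`

Each of the two reactions drawn here, read from left to right, is a 1,3-dipolar cycloaddition of a sulfine (a thiocarbonyl oxide) to an alkene.

The sulfine is the same in the oxazol-2-yl member and the 3-pyridyl member: a methylene carbon, C1, is double-bonded to sulfur S6, which carries a formal positive charge and holds oxygen O5, which carries a formal negative charge. The alkene keeps its frame as well: C4 bears two methyl groups and is double-bonded to C7, and C7 bears one hydrogen and a ring. Two bonds form in each reaction, C1-C7 and O5-C4. C1-S6 drops to a single bond, C7-C4 drops to a single bond, and no atom leaves either molecule. The one group that is changed is the ring on C7, an atom that gains a bond. In the oxazol-2-yl member it is a five-membered ring holding one oxygen and one nitrogen, joined to C7 through the carbon between those two atoms. In the 3-pyridyl member it is a six-membered ring holding one nitrogen, joined to C7 through a carbon with one further carbon between it and that nitrogen. Each product is a saturated five-membered ring of C4, O5, S6, C1 and C7, with the two methyl groups on C4 and the changed ring on C7.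

Each structure is the one optimised in the gas phase, and the solvent model is laid on it by a single point; all barriers here are electronic energies from one level, B3LYP-D3(BJ)/def2-SVP; either member's barrier starts from the separated molecules; gaps of 1.0 kcal/mol or less are left uncalled.

In the gas phase, the oxazol-2-yl member has a barrier of 8.6 kcal/mol and the 3-pyridyl member one of 7.4 kcal/mol, a gap of 1.2 kcal/mol with the 3-pyridyl member as the lower.

For the oxazol-2-yl member the barrier in a conductor-like polarizable continuum model of acetonitrile is 10.9 kcal/mol, for the 3-pyridyl member it is 9.7 kcal/mol: the 3-pyridyl member has the lower one, by 1.2 kcal/mol.

Going from the gas phase to the conductor-like model of acetonitrile, the barrier of the oxazol-2-yl member moves by +2.3 kcal/mol, that of the 3-pyridyl member by +2.3 kcal/mol: taken as the 3-pyridyl member's barrier less the oxazol-2-yl member's, the gap is -1.2 kcal/mol before the change and after, no move to the tenth.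

Over 436 counted pairs, made of 356 reactions of this class, barriers move by 2.2 kcal/mol in the median, gaps by 0.7 kcal/mol, each taken without its sign; in eight of ten pairs the gap moves by 1.1 kcal/mol at most; among the 297 pairs with a called gap in the gas phase the order is the same in the conductor-like model of acetonitrile for 252, the other way round for none and too close to call for 45; the count holds this pair too.

With a further pair of the class in view, the gap in the gas phase carries over to the conductor-like model of acetonitrile as it is, within 1.1 kcal/mol in eight cases of ten; a single barrier is another matter: its median move, 2.2 kcal/mol, is at least twice the gap's, 0.7 kcal/mol; what is counted is how the change of medium carries through a pair, not the error of the continuum model.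

With 0.0 kcal/mol, the move of this pair's gap lies within the 1.1 kcal/mol that eight of ten keep; and the order stands: the lower barrier is the 3-pyridyl member's in the gas phase and in the conductor-like model of acetonitrile.

How often such an estimate holds was counted on some computed cases of the class; for further cases it may hold less often.

Oxidised sulfur needs a larger basis than def2-SVP. With the geometries unchanged, a better level, ωB97M-V/def2-TZVP, gives gas-phase barriers of 18.5 kcal/mol for the oxazol-2-yl member and 18.2 kcal/mol for the 3-pyridyl member.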